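Start with what the forecaster could see: the two drawn molecules, the product, the bonds that change, and the question asked. What could it not see? Any number of the calculation. Here is the reaction with its labels: `Br[C:4]([CH:3]=[CH2:9])=[CH2:6].C[CH:1]=[O:8]>>C[C@H:1]1[CH2:6][C:4](Br)=[CH:3][CH2:9][O:8]1`. For the names, partner A is `[CH2:9]=[CH:3][C:4](=[CH2:6])Br`, which bears C3, C4, C6 and C9, and partner B is `C[CH:1]=[O:8]`, which bears C1 and O8. Read the drawing with me. C6-C1 forms and C9-O8 forms, and the product is a ring of six atoms that carries bromine on C4 and a methyl group on C1.

How did the forecaster get from there to its guesses? The forecaster reasoned that the carbonyl group is polarized, with C1 as its electrophilic end. It reasoned that bromine on C4 would push electron density toward the neighbouring terminus C6. The forecaster concluded that C6 should reach for C1 at close range, and that C9-O8 would still be considerably longer at the transition state. For the barrier, the forecaster argued that an aldehyde without any acid to help it should react reluctantly with a diene whose halogen was thought to donate only weakly. For the position of the transition state, the forecaster reasoned that the release of energy should keep it from being late, and it mistakenly thought that the long contact to oxygen should keep it from being early, though a long forming bond in fact points toward an earlier transition state.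

Now to the optimised saddle point, whose reacting atoms form a ring of six atoms, endo. What separates the two carbon atoms there? The geometry has C6-C1 measuring 2.05 Å at the transition state. On that distance, the forecast of 2.05 Å for C6-C1 is exactly the calculated value and counts as a hit. And the contact to oxygen? You find C9-O8 measuring 2.02 Å. The forecast of 2.30 Å for C9-O8 is 0.28 Å longer than the calculated value.

How far have the bonds come by this point? You need a convention before the answer: bond orders are Wiberg bond orders in the IAO basis and charges are IAO charges, at B3LYP-D3(BJ)/def2-SVP. With that settled, C6-C1 has made 47% of its change in bond order at the transition state, and C9-O8 has made 37% of its change in bond order. The mean is stated separately: on average the two forming bonds stand at 42% of their change in bond order. The same analysis assigns a synchronicity of 0.87 at the transition state. As for where the saddle point lies along the way, the blind forecast that the transition state would be central holds: the saddle point is central.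

That leaves the energies, and again a convention goes in front: the level is ωB97X-D/def2-TZVP//B3LYP-D3(BJ)/def2-SVP in the gas phase and the energies are given in electronic energy, unless something else is named; a barrier is counted from the separated molecules. What does the ring closure return? The two sides are linked by a reaction energy in electronic energy between the separate, relaxed molecules of the two sides at ωB97X-D/def2-TZVP//B3LYP-D3(BJ)/def2-SVP in the gas phase that comes to -27.8 kcal/mol. How high is the climb? The calculation finds a barrier of 26.5 kcal/mol in electronic energy above the separated molecules at ωB97X-D/def2-TZVP//B3LYP-D3(BJ)/def2-SVP in the gas phase. Set against that value, the blind forecast of 28.0 kcal/mol for the barrier in electronic energy above the separated molecules at ωB97X-D/def2-TZVP//B3LYP-D3(BJ)/def2-SVP in the gas phase lies 1.5 kcal/mol over the calculated value and counts as a hit.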